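On seeing `[CH3:4][CH2:5][Se@@:6](C)=[O:8]`, the forecaster thought of an elimination inside one molecule, in which the oxygen atom on selenium reaches round to a hydrogen atom of the ethyl group. The drawn structures show what has to happen. O8 is bonded to Se6, Se6 to C5, C5 to C4, and C4 carries H4. On the product side stand `[CH2:4]=[CH2:5]` and `C[Se:6][OH:8]`. H4-O8 forms, H4-C4 breaks, and C5-Se6 breaks. The whole change reads `C[Se@:6]([CH2:5][CH3:4])=[O:8]>>[CH2:4]=[CH2:5].C[Se:6][OH:8]`. The methyl group on selenium is the same on both sides of the equation.

The forecaster reasoned that the ethyl group carries nothing that would make its hydrogen atoms acidic. The barrier should therefore lie near the value proper to this kind of elimination. The forecaster argued that the carbon-selenium bond is weak, and that the polarised selenium-oxygen group makes its oxygen atom a strong base within the molecule. Both points were expected to keep the barrier down. The forecaster assumed that the functional in use tends to set barriers of such processes somewhat high, and it reasoned toward its value for the barrier with that allowance. For the geometry, the forecaster judged that the carbon-selenium bond should be stretched moderately at the transition state, since a weak bond was expected to give way readily. The hydrogen transfer was thought to be the harder component. The forecaster pictured the hydrogen atom roughly midway between carbon and oxygen, and it reasoned that the carbon-hydrogen bond would be elongated accordingly. With both breaking bonds partly cleaved and the new bond to oxygen incomplete, the forecaster concluded that the transition state would be central.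

The optimised saddle point comes next, and the reacting atoms H4, C4, C5, Se6 and O8 form a ring of five atoms there. The four atoms from hydrogen to selenium show an angle H4-C4-C5-Se6 of -2° at the transition state. The structure has a single imaginary frequency of 1106i cm-1. Within that mode, H4-O8 makes up 52% of the stretching of the three forming and breaking bonds in the imaginary mode, and H4-C4 makes up 48% of the stretching of the three forming and breaking bonds in the imaginary mode. For the third bond, C5-Se6 makes up 0% of the stretching of the three forming and breaking bonds in the imaginary mode.

The lengths can be taken bond by bond, each from its starting value. The hydrogen atom begins on carbon, with H4-C4 measuring 1.10 Å at the reactant end of the path. At the saddle point the calculation finds H4-C4 measuring 1.33 Å at the transition state. The forecast of 1.35 Å for H4-C4 came out 0.02 Å too long, which counts as a hit. On the oxygen side the same hydrogen atom has H4-O8 measuring 1.29 Å, which can be set beside H4-O8 measuring 0.98 Å at the product end of the path. The bond from carbon to selenium starts with C5-Se6 measuring 2.01 Å at the reactant end of the path. In the saddle-point geometry the structure has C5-Se6 measuring 2.48 Å at the transition state. On this second length, the forecast of 2.35 Å for C5-Se6 came out 0.13 Å too short, which counts as a hit.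

Lengths of bonds to different elements are awkward to set side by side, and bond orders put them on one scale. Here the charges are IAO charges and the bond orders are of Wiberg's kind, in the IAO basis, at B3LYP-D3(BJ)/def2-SVP. For the two breaking bonds, the bond order of H4-C4 at the transition state, 0.49, and that of C5-Se6, 0.46, are about the same. The new bond to oxygen shows a bond order of 0.40 for H4-O8 at the transition state. The two bonds that only change their order are also on the move, with a bond order of 1.37 for C4-C5 and a bond order of 1.09 for Se6-O8. Expressed as progress, H4-C4 has made 49% of its change in bond order, and C5-Se6 has made 46% of its change in bond order. Over the whole set, the three forming and breaking bonds have made 48% of their change in bond order on average. As to where the saddle point lies between the two ends, the blind forecast that the transition state would be central holds: the saddle point is central. Followed from end to end, along the path the bonds change in one stage.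

The charges tell how the electrons are shared out on the way. Selenium carries 1.08 e on Se6 at the reactant end of the path and then 0.71 e on Se6 at the transition state. Oxygen goes from -0.87 e on O8 at the reactant end of the path to -0.71 e on O8 at the transition state. The travelling hydrogen atom bears 0.16 e on H4 at the reactant end of the path and 0.23 e on H4 at the transition state.

What remains is the energy. For all energies, barriers are counted from the reactant at its lowest located minimum; unless something else is named they are given in electronic energy, in the gas phase, at M06-2X/def2-TZVP//B3LYP-D3(BJ)/def2-SVP. The two products taken apart give a reaction energy in electronic energy between the separate, relaxed molecules of the two sides at M06-2X/def2-TZVP//B3LYP-D3(BJ)/def2-SVP in the gas phase that comes to 4.2 kcal/mol. The climb to the saddle point is a barrier in electronic energy above the reactant at its lowest located minimum at M06-2X/def2-TZVP//B3LYP-D3(BJ)/def2-SVP in the gas phase that comes to 25.5 kcal/mol. The blind forecast of 22.0 kcal/mol for the barrier in electronic energy above the reactant at its lowest located minimum at M06-2X/def2-TZVP//B3LYP-D3(BJ)/def2-SVP in the gas phase came out 3.5 kcal/mol too low.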